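In `C[C@H:4]1[CH:9]=[C:8](C2CC2)[CH2:5][N:1]=[N:2]1>>C/[CH:4]=[CH:9]/[C:8](C1CC1)=[CH2:5].[N:1]#[N:2]`, the ring carbons bonded to nitrogen are C4, which bears a methyl group and one hydrogen, and C5, which bears two hydrogens; C8, the neighbour of C5, bears a cyclopropyl group. The step drawn here, read from left to right, is a retro-Diels-Alder loss of dinitrogen from a 3,6-dihydropyridazine to a diene. The reactant `C[C@H:4]1[CH:9]=[C:8](C2CC2)[CH2:5][N:1]=[N:2]1` is a six-membered ring of four carbons and two adjacent nitrogens, with one carbon-carbon double bond and one nitrogen-nitrogen double bond. C4 is its one stereocentre, and C9, which joins C4 to C8, bears one hydrogen. The product side holds two separate molecules: the open-chain diene `[CH2:5]=[C:8](/[CH:9]=[CH:4]/C)C1CC1` and dinitrogen `[N:1]#[N:2]`. Two bonds break, C4-N2 and C5-N1; the ring is gone, and neither nitrogen remains bonded to carbon. C4-C9 rises to a double bond, C8-C5 rises to a double bond, and C9-C8 drops to a single bond. N1-N2 goes from a double bond to a triple bond. C5 is a terminal methylene in the diene, and C4 is no stereocentre there. The new C4-C9 double bond is drawn trans, with the methyl group on C4 and C8 on C9 lying on opposite sides.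
The energies are electronic, in the gas phase; each reaction energy is taken between the separate, relaxed molecules of the two sides; one set of geometries, optimised at B3LYP-D3(BJ)/def2-SVP, serves both levels. The reaction energy of this step is -30.9 kcal/mol at B3LYP-D3(BJ)/def2-SVP, -35.5 kcal/mol at ωB97M-V/def2-TZVP, a shift of -4.6 kcal/mol. For this class (345 counted steps), the shift has a median of -5.0 kcal/mol, eight of ten from -6.5 kcal/mol to -3.4 kcal/mol; this step is among those counted and lies inside that span. For a further step of this class, its reaction energy at B3LYP-D3(BJ)/def2-SVP less 5.0 kcal/mol stands for the one at ωB97M-V/def2-TZVP, with a margin of 1.6 kcal/mol, as far as that span reaches from the median; the margin tells how well the one level can stand in for the other in this class, not how accurate either is. On this step: -30.9 kcal/mol less 5.0 kcal/mol gives -35.9 kcal/mol; the value computed at ωB97M-V/def2-TZVP is -35.5 kcal/mol, 0.4 kcal/mol away, inside the margin.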